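`COc1ccc([C:7](=O)[O:4]/[CH:5]=[CH:9]\[C:3](C)=[O:1])cc1`

The one position that varies in this series is the group on C7, and nine groups are tried there: 4-methoxyphenyl, 4-(methoxycarbonyl)phenyl, 2-methoxyphenyl, 3-methoxyphenyl, 4-cyanophenyl, 4-bromophenyl, 4-nitrophenyl, 3,5-difluorophenyl and 4-acetylphenyl. All nine members undergo one reaction, drawn here for the 4-methoxyphenyl member as `COc1ccc([C:7](=O)[O:4]/[CH:5]=[CH:9]\[C:3](C)=[O:1])cc1>>COc1ccc([C:7](=O)[O:1]/[C:3](C)=[CH:9]\[CH:5]=[O:4])cc1`. C7 keeps its doubly bonded oxygen and passes from one end of a chain of five atoms, O4, C5, C9, C3 and O1, to the other. O1-C7 forms and O4-C7 breaks. Within the chain, C5-O4 and C3-C9 each rise to a double bond, while O1-C3 and C9-C5 each drop to a single bond.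

What differs lies outside that chain. Every variation sits on the benzene ring joined to C7, and no atom of the chain bears a varied group. Six members carry one group on the ring carbon opposite the point of attachment: the 4-methoxyphenyl, 4-(methoxycarbonyl)phenyl, 4-cyanophenyl, 4-bromophenyl, 4-nitrophenyl and 4-acetylphenyl members. Two carry their substituents on the next ring carbon but one: the 3-methoxyphenyl member has one group there, the 3,5-difluorophenyl member has two fluorine atoms. In the 2-methoxyphenyl member, `COc1ccccc1C(=O)O/C=C\C(C)=O`, the group stands on the ring carbon next to the point of attachment. The methoxy group thus appears at three different places on the ring.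

How high is the climb to the transition state, and how much does it vary with these groups? For what comes next, energies are given in electronic energy at ωB97M-V/def2-TZVP//B3LYP-D3(BJ)/def2-SVP in the gas phase, unless something else is named, and a barrier is counted from the reactant at its lowest located minimum. In the calculation, the highest barriers in electronic energy above the reactant at its lowest located minimum at ωB97M-V/def2-TZVP//B3LYP-D3(BJ)/def2-SVP in the gas phase in the series are about the same: 21.7 kcal/mol for the 4-methoxyphenyl member and 21.7 kcal/mol for the 3-methoxyphenyl member. Among the other members, the barrier in electronic energy above the reactant at its lowest located minimum at ωB97M-V/def2-TZVP//B3LYP-D3(BJ)/def2-SVP in the gas phase for the 4-(methoxycarbonyl)phenyl member, 20.0 kcal/mol, and that for the 2-methoxyphenyl member, 19.4 kcal/mol, are about the same. Beside these, the barrier in electronic energy above the reactant at its lowest located minimum at ωB97M-V/def2-TZVP//B3LYP-D3(BJ)/def2-SVP in the gas phase for the 4-cyanophenyl member, 19.3 kcal/mol, is lower than that for the 4-bromophenyl member, 20.4 kcal/mol. Another pair completes the picture: the barrier in electronic energy above the reactant at its lowest located minimum at ωB97M-V/def2-TZVP//B3LYP-D3(BJ)/def2-SVP in the gas phase for the 3,5-difluorophenyl member, 19.4 kcal/mol, and that for the 4-acetylphenyl member, 20.0 kcal/mol, are about the same. The remaining member has a barrier of 19.0 kcal/mol in electronic energy above the reactant at its lowest located minimum at ωB97M-V/def2-TZVP//B3LYP-D3(BJ)/def2-SVP in the gas phase for the 4-nitrophenyl member. Across the series the spread comes to a range of 2.7 kcal/mol between the lowest and the highest value of the barrier in electronic energy above the reactant at its lowest located minimum at ωB97M-V/def2-TZVP//B3LYP-D3(BJ)/def2-SVP in the gas phase in the series. Beside it stands a range of 3.7 kcal/mol between the lowest and the highest value of the barrier in electronic energy above the reactant at its lowest located minimum at B3LYP-D3(BJ)/def2-SVP in the gas phase in the series.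

Now the reaction energies of the nine members. In rising order of the reaction energy in electronic energy between the separate, relaxed molecules of the two sides at ωB97M-V/def2-TZVP//B3LYP-D3(BJ)/def2-SVP in the gas phase: the 2-methoxyphenyl member, 3.2 kcal/mol, and the 3,5-difluorophenyl member, 3.3 kcal/mol, and the 4-nitrophenyl member, 3.6 kcal/mol, and the 3-methoxyphenyl member, 3.8 kcal/mol, about the same; the 4-acetylphenyl member, 5.4 kcal/mol, and the 4-cyanophenyl member, 5.4 kcal/mol, and the 4-(methoxycarbonyl)phenyl member, 5.5 kcal/mol, and the 4-bromophenyl member, 5.5 kcal/mol, and the 4-methoxyphenyl member, 5.6 kcal/mol, about the same. Does the reaction energy go along with the barrier here? Among the nine members, in four of the eight pairs that differ in both, the lower barrier in electronic energy above the reactant at its lowest located minimum at ωB97M-V/def2-TZVP//B3LYP-D3(BJ)/def2-SVP in the gas phase goes with the lower reaction energy between the separate, relaxed molecules of the two sides, in the other four with the higher: the two do not go one way together; in eight further pairs the barrier differs though the reaction energy does not.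

The transition state itself remains to be read, and the bond orders are of Wiberg's kind, in the IAO basis and the charges are IAO charges, at B3LYP-D3(BJ)/def2-SVP. Where on the path does it stand? In the calculation, the transition state is central in all nine members. How far have the two bonds to C7 come? O1-C7 has made 45% of its change in bond order at the transition state of the 4-methoxyphenyl member, and O4-C7 has made 53% of its change in bond order. O4-C7 and O1-C7 are about equally far along at the transition state of the 4-nitrophenyl member. A length closes the account: the optimised structures have O1-C7 measuring 1.78 Å at the transition state of the 4-methoxyphenyl member and O1-C7 measuring 1.72 Å at the transition state of the 4-nitrophenyl member.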